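What happens to the barrier when the propyl group on nitrogen gives way to a 4-chlorophenyl ring?

Let us begin with the drawing, before any number. The 4-chlorophenyl member starts from `Clc1ccc([NH2+:6][BH3-:8])cc1`, and the propyl member starts from `CCC[NH2+:6][BH3-:8]`. Each meets the same ketone, `C1C[C:1](=[O:5])C1`. That ketone is a four-membered ring. Written out for the 4-chlorophenyl member, the reaction is `Clc1ccc([NH2+:6][BH3-:8])cc1.C1C[C:1](=[O:5])C1>>Clc1ccc([NH:6][BH2:8])cc1.C1C[CH:1]([OH:5])C1`.

Read it atom by atom. H6 travels from N6 to O5, and H8 travels from B8 to C1. So H6-O5 and H8-C1 form, while H6-N6 and B8-H8 break, and C1-O5 drops to a single bond. The group that differs stands directly on N6, an atom whose bond to H6 breaks. N6 is also bonded to B8, the atom that gives up H8. The other reacting atoms, C1 and O5, belong to the ketone, which is identical in both reactions.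

What would a chemist guess from that alone? The forecaster reasoned that the 4-chlorophenyl group would pull electron density from nitrogen. That should make the bond to H6 more acidic and the transfer of the proton easier. The forecaster argued that the dative bond between boron and nitrogen would be weaker in the aryl case, so less reorganization would be needed on the way to the transition state. The forecaster expected a less hydridic boron hydride to count for less than these two gains. The forecaster concluded that the 4-chlorophenyl member would have the lower barrier, and it judged how wide the gap would be.

The level is ωB97M-V/def2-TZVP//B3LYP-D3(BJ)/def2-SVP in the gas phase, the energies are given in electronic energy and a barrier is counted from the separated molecules, unless something else is named. The blind forecast that the 4-chlorophenyl member would have the lower barrier holds: the barrier in electronic energy above the separated molecules at ωB97M-V/def2-TZVP//B3LYP-D3(BJ)/def2-SVP in the gas phase for the 4-chlorophenyl member, 6.1 kcal/mol, is lower than that for the propyl member, 7.8 kcal/mol. As for the size of the gap, the blind forecast of 2.0 kcal/mol for the gap by which the 4-chlorophenyl member would lie below the other, both barriers taken in electronic energy above the separated molecules at ωB97M-V/def2-TZVP//B3LYP-D3(BJ)/def2-SVP in the gas phase, came out 0.3 kcal/mol too large, which counts as a hit. Put from the propyl side, the barrier in electronic energy above the separated molecules at ωB97M-V/def2-TZVP//B3LYP-D3(BJ)/def2-SVP in the gas phase of the propyl member lies 1.7 kcal/mol above that of the 4-chlorophenyl member.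

Now look inside each transition state. Bond orders are Wiberg bond orders in the IAO basis, at B3LYP-D3(BJ)/def2-SVP. The transition state is early in both members.

The group stands on N6. The next bonds to ask about are H6-N6 and H6-O5, the two that carry H6. At the transition state of the 4-chlorophenyl member, H6-O5 and H6-N6 are about equally far along, and H6-O5 and H6-N6 are about equally far along at the transition state of the propyl member.

N6 is bonded to B8. The next pair is B8-H8 and H8-C1, the two that carry H8. B8-H8 and H8-C1 are about equally far along at the transition state of the 4-chlorophenyl member, and B8-H8 and H8-C1 are about equally far along at the transition state of the propyl member.

Now compare the two breaking bonds within each member: at the transition state of the 4-chlorophenyl member, H6-N6 is less advanced than B8-H8, and at the transition state of the propyl member, B8-H8 is further along than H6-N6.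

Then set the members against each other. The two members are about the same in the H6-O5 distance, the H8-C1 distance, the H6-N6 distance, the B8-H8 distance, the mean share of their change in bond order that the four forming and breaking bonds have made and the synchronicity, all at the transition state.

Where the step ends is the next question. The reaction energy in electronic energy between the separate, relaxed molecules of the two sides at ωB97M-V/def2-TZVP//B3LYP-D3(BJ)/def2-SVP in the gas phase for the propyl member, -17.0 kcal/mol, is higher than that for the 4-chlorophenyl member, -21.8 kcal/mol.

A second pair of barriers closes the answer: the barrier in electronic energy above the separated molecules at B3LYP-D3(BJ)/def2-SVP in the gas phase for the 4-chlorophenyl member, -0.6 kcal/mol, is lower than that for the propyl member, 1.9 kcal/mol.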